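`COC(=O)c1ccc([S@:3]([CH2:5][CH:4]=[CH2:8])=[O:7])cc1>>COC(=O)c1ccc([S:3][O:7][CH2:8][CH:4]=[CH2:5])cc1`

`CC(C)C[S@:3]([CH2:5][CH:4]=[CH2:8])=[O:7]>>CC(C)C[S:3][O:7][CH2:8][CH:4]=[CH2:5]`

Read from left to right, both reactions drawn here are of one class: each is a [2,3]-sigmatropic rearrangement of an allylic sulfoxide or selenoxide (the Mislow-Evans type).

The two structures differ in one place, the group on S3. In the 4-(methoxycarbonyl)phenyl member a carbon of a benzene ring is bonded to S3, and a methyl ester group stands on the ring carbon para to it. In the isobutyl member a methylene carbon is bonded to S3, and the chain branches at the next carbon into two methyl groups. The rest of each drawing is shared. Each reactant is an allyl sulfoxide: S3 is double-bonded to O7 and single-bonded to C5, the allyl chain runs from C5 through C4 to C8, and its double bond lies between C4 and C8.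

The same changes take place in both reactions. The new bond C8-O7 forms and C5-S3 breaks. C4-C5 rises to a double bond, C8-C4 drops to a single bond, and S3-O7 drops to a single bond. The atoms S3, C5, C4, C8 and O7 form a ring of five atoms at the transition state. The varied group sits directly on S3, a reacting atom at one end of the breaking bond C5-S3. Its own atoms stand outside that ring, and none of its bonds forms or breaks. Each product is an allyl sulfenate ester, in which O7 links S3, with its group, to the allyl chain at C8, and C5 is the methylene end of the chain.

Which barrier is the lower is said only for gaps over 1.0 kcal/mol; all barriers here are electronic energies from one level, B3LYP-D3(BJ)/def2-SVP; the zero of both barriers is the reactant at its lowest located minimum; both media use one set of geometries, optimised in the gas phase.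

In the gas phase, the 4-(methoxycarbonyl)phenyl member has a barrier of 10.9 kcal/mol and the isobutyl member one of 13.0 kcal/mol: the two lie 2.1 kcal/mol apart, and the 4-(methoxycarbonyl)phenyl member has the lower barrier.

The 4-(methoxycarbonyl)phenyl member comes to a barrier of 12.3 kcal/mol in a conductor-like polarizable continuum model of toluene, the isobutyl member to one of 14.6 kcal/mol; the 4-(methoxycarbonyl)phenyl member's is the lower by 2.3 kcal/mol.

From the gas phase to the conductor-like model of toluene the 4-(methoxycarbonyl)phenyl member's barrier moves by +1.4 kcal/mol and the isobutyl member's by +1.6 kcal/mol: the gap (the isobutyl member's barrier less the 4-(methoxycarbonyl)phenyl member's) goes from +2.1 kcal/mol to +2.3 kcal/mol and so moves by 0.2 kcal/mol.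

Taking the counted pairs of the class together, 155 pairs of 130 reactions, by size, the median move is 1.5 kcal/mol for a barrier and 0.3 kcal/mol for a gap, and eight gaps of ten move by 0.7 kcal/mol or less; of the 99 pairs whose gap is called in the gas phase, the order in the conductor-like model of toluene is the same in 87, the reverse in none and too close to call in 12; the class's count takes in this pair too.

Where a further pair of the class comes in, the gap in the conductor-like model of toluene is estimated as the gap in the gas phase, plus or minus 0.7 kcal/mol in eight cases of ten; the barriers themselves move at least twice as far: 1.5 kcal/mol in the median against 0.3 kcal/mol; the 0.7 kcal/mol comes from the spread of the gaps' moves and says nothing of the error of the continuum model.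

Worked on this pair: a move of 0.2 kcal/mol, within the allowance of 0.7 kcal/mol; the order of the two holds, with the 4-(methoxycarbonyl)phenyl member the lower in the gas phase as in the conductor-like model of toluene.

How often such an estimate holds was counted on some computed cases of the class; for further cases it may hold less often.

B3LYP-D3(BJ)/def2-SVP puts the gas-phase barriers too low: on the same geometries ωB97M-V/def2-TZVP gives 23.9 kcal/mol for the 4-(methoxycarbonyl)phenyl member and 25.4 kcal/mol for the isobutyl member.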